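`CC(C)[N:6]=[N+:7]=[N-:9].FC(F)C[C:2]#[CH:3]`

Which bonds have to be made and broken between N6, N9, C2 and C3 in `CC(C)[N:6]=[N+:7]=[N-:9].FC(F)C[C:2]#[CH:3]>>CC(C)[n:6]1[n:7][n:9][c:2](CC(F)F)[cH:3]1`?

As drawn, from left to right, this step is a 1,3-dipolar cycloaddition of an azide to an alkyne.

Two bonds are new on the product side: N6-C3 and N9-C2. None is gone outright: every pair of atoms bonded on the left is still bonded on the right. The azide, `CC(C)[N:6]=[N+:7]=[N-:9]`, is a chain of three nitrogens. N6 carries an isopropyl group and is drawn with a double bond to N7, which bears the formal positive charge; N7 is drawn with a double bond to N9, the end nitrogen, which bears the formal negative charge. The alkyne, `[CH:3]#[C:2]CC(F)F`, is a terminal one: C3 carries a hydrogen and the triple bond to C2, and C2 carries a methylene group whose neighbouring carbon bears two fluorines and a hydrogen. The product, `CC(C)[n:6]1[cH:3][c:2](CC(F)F)[n:9][n:7]1`, is a neutral triazole, a five-membered ring of three nitrogens and two carbons, in the order N6, N7, N9, C2, C3. C3-C2, triple in the alkyne, is a ring bond of the triazole, and so are N6-N7 and N7-N9, double in the azide. In the ring, C3 carries the hydrogen and stands between N6, with the isopropyl group, and C2, with the fluorinated chain.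

Electronic energies in the gas phase are used throughout; only the level of the energy changes: the geometries are those of B3LYP-D3(BJ)/def2-SVP; a reaction energy is the difference between the separate, relaxed molecules of the two sides.

This step's reaction energy is -73.4 kcal/mol at M06-2X/def2-TZVP and -76.8 kcal/mol at ωB97M-V/def2-TZVP: the reaction energy shifts by -3.4 kcal/mol.

Over 427 counted steps of this class, the same change of level shifts the reaction energy by -3.5 kcal/mol in the median, by -4.5 kcal/mol to -3.1 kcal/mol in eight of ten; among those counted, this step lies inside that span.

Given a further step of the class, the reaction energy at ωB97M-V/def2-TZVP is estimated as the one at M06-2X/def2-TZVP less 3.5 kcal/mol; the margin is 1.0 kcal/mol (how far the span above reaches from its median); what the margin covers is the shift's spread among the counted steps, not the error of either level.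

This step by the rule: -73.4 kcal/mol less 3.5 kcal/mol comes to -76.9 kcal/mol, where ωB97M-V/def2-TZVP gives -76.8 kcal/mol, a gap of 0.1 kcal/mol, inside the margin.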